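Look at what sits around the double bond before you do anything else. In `O=C(C(F)(F)F)[C:7]1=[CH:6]CCC1` the alkene carbon C7 carries the trifluoroacetyl group, a carbonyl with a trifluoromethyl group behind it, while its neighbour C6 carries a single hydrogen. Both carbons belong to a five-membered ring, and the three remaining ring atoms are methylene groups. The partner is `[N-:5]=[N+:3]=[O:2]`, a chain of three atoms with N5 at one end, N3 in the middle and O2 at the other end. N5 bears the formal negative charge and N3 the formal positive one.

What can these two do? The two ends of the chain must bond to the two alkene carbons, and you can lay the chain across in two ways. One way joins O2 to C7 and N5 to C6: `[N-:5]=[N+:3]=[O:2].O=C(C(F)(F)F)[C:7]1=[CH:6]CCC1>>O=C(C(F)(F)F)[C@@:7]12CCC[C@@H:6]1[N:5]=[N:3][O:2]2`. Here O2-C7 and N5-C6 form, and the trifluoroacetyl-bearing carbon ends up at oxygen. The other way swaps the ends: `[N-:5]=[N+:3]=[O:2].O=C(C(F)(F)F)[C:7]1=[CH:6]CCC1>>O=C(C(F)(F)F)[C@@:7]12CCC[C@@H:6]1[O:2][N:3]=[N:5]2`. Here O2-C6 and N5-C7 form, and the trifluoroacetyl-bearing carbon ends up at nitrogen. Either way C6-C7 and O2-N3 drop to single bonds, and at the transition state the reacting atoms form a ring of five atoms.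

What would you expect from the structures alone? The forecaster reasoned that the trifluoroacetyl group would polarize the alkene. It reasoned that C6 would be the carbon a nucleophile attacks. The forecaster thought that N5 would be the nucleophilic end of the chain, but this is probably mistaken: in nitrous oxide that role is usually given to the oxygen. The forecaster judged that the main interaction would be between the filled orbital of the chain and the empty orbital of the alkene. On the forecaster's premises, the best match should then pair N5 with C6 and O2 with C7. The forecaster expected that the path with the trifluoroacetyl-bearing carbon at oxygen would have the lower barrier, and it guessed a definite gap between the two.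

The setting, unless another is named: electronic energy, ωB97M-V/def2-TZVP//B3LYP-D3(BJ)/def2-SVP, the gas phase, with a barrier measured from the separated molecules. Which of the two barriers sits below the other? The blind forecast that the trifluoroacetyl-bearing carbon at oxygen path would have the lower barrier does not hold: the barrier in electronic energy above the separated molecules at ωB97M-V/def2-TZVP//B3LYP-D3(BJ)/def2-SVP in the gas phase on the trifluoroacetyl-bearing carbon at nitrogen path, 27.7 kcal/mol, is lower than that on the trifluoroacetyl-bearing carbon at oxygen path, 29.1 kcal/mol. On the size of the gap, the blind forecast of 2.0 kcal/mol for the gap by which the trifluoroacetyl-bearing carbon at oxygen path would lie below the other, both barriers taken in electronic energy above the separated molecules at ωB97M-V/def2-TZVP//B3LYP-D3(BJ)/def2-SVP in the gas phase, came out 3.4 kcal/mol too large. In the calculation, the barrier in electronic energy above the separated molecules at ωB97M-V/def2-TZVP//B3LYP-D3(BJ)/def2-SVP in the gas phase of the trifluoroacetyl-bearing carbon at nitrogen path lies 1.4 kcal/mol below that of the trifluoroacetyl-bearing carbon at oxygen path. The trifluoroacetyl-bearing carbon at nitrogen path is favoured over the trifluoroacetyl-bearing carbon at oxygen path, of the paths computed.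

Now walk to the transition states. Bond orders are Wiberg bond orders in the IAO basis, at B3LYP-D3(BJ)/def2-SVP. How far have the new bonds come? On the path that makes O2-C7 and N5-C6, O2-C7 has made 29% of its change in bond order at the transition state of the trifluoroacetyl-bearing carbon at oxygen path, and N5-C6 has made 50% of its change in bond order. At the transition state of the trifluoroacetyl-bearing carbon at oxygen path, O2-C7 is less advanced than N5-C6, and the transition state of the trifluoroacetyl-bearing carbon at oxygen path is early.

Cross over to the rival path, where the bonds at stake are O2-C6 and N5-C7. Here O2-C6 has made 43% of its change in bond order at the transition state of the trifluoroacetyl-bearing carbon at nitrogen path, and N5-C7 has made 41% of its change in bond order. At the transition state of the trifluoroacetyl-bearing carbon at nitrogen path, O2-C6 and N5-C7 are about equally far along, and the transition state of the trifluoroacetyl-bearing carbon at nitrogen path is central.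

Now set the two saddle points side by side. How far has each come overall? The mean share of their change in bond order that the two forming bonds have made at the transition state of the trifluoroacetyl-bearing carbon at oxygen path, 40%, and that at the transition state of the trifluoroacetyl-bearing carbon at nitrogen path, 42%, are about the same. And how evenly do the two new bonds share the work? The synchronicity at the transition state of the trifluoroacetyl-bearing carbon at nitrogen path, 0.97, is larger than that at the transition state of the trifluoroacetyl-bearing carbon at oxygen path, 0.73.

What about the products? The reaction energy in electronic energy between the separate, relaxed molecules of the two sides at ωB97M-V/def2-TZVP//B3LYP-D3(BJ)/def2-SVP in the gas phase on the trifluoroacetyl-bearing carbon at nitrogen path, -9.2 kcal/mol, is higher than that on the trifluoroacetyl-bearing carbon at oxygen path, -10.7 kcal/mol.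

Finally, look at the two barriers once more, from the method that supplied the geometries. The barrier in electronic energy above the separated molecules at B3LYP-D3(BJ)/def2-SVP in the gas phase on the trifluoroacetyl-bearing carbon at oxygen path, 23.0 kcal/mol, and that on the trifluoroacetyl-bearing carbon at nitrogen path, 22.8 kcal/mol, are about the same.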